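`[BH3-:1][NH3+:9].FC(F)(F)[C:2](c1ccncc1)=[O:4]`

Four bonds are drawn as changing: H9-O4 and H1-C2 form, H9-N9 and B1-H1 break. The reaction as drawn is `[BH3-:1][NH3+:9].FC(F)(F)[C:2](c1ccncc1)=[O:4]>>[BH2:1][NH2:9].FC(F)(F)[C@H:2](c1ccncc1)[OH:4]`. The step drawn here, read from left to right, is a transfer of two hydrogens from an amine borane to a carbonyl group.

On the left, B1 carries H1 and two other hydrogens, N9 carries H9 and two other hydrogens, and B1 is joined to N9. The formal charges are minus on B1 and plus on N9. In the other partner, C2 is double-bonded to O4 and bears a trifluoromethyl group and a pyridine ring. H1 has to travel from B1 to C2, and H9 from N9 to O4. On the right, O4 carries the former H9, C2 carries the former H1, and C2-O4 drops to a single bond. The formal charges on B1 and N9 are gone. What is open is where the transition state stands on the path and how the changes at the two hydrogens run.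

Energies and bond orders now come in. Barriers are counted from the complex of the two partners; unless something else is named they are given in electronic energy, in the gas phase, at B3LYP-D3(BJ)/def2-SVP. By bond order is meant the Wiberg bond order in the IAO basis, by charge the IAO charge. Look at H1, between B1 and C2, and at H9, between N9 and O4: in the calculation, 25% into the stretch of the path in which the bonds change, the electronic energy at B3LYP-D3(BJ)/def2-SVP in the gas phase stands at 4.6 kcal/mol above the complex of the two partners; H9-O4 is 1.65 Å long (bond order 0.12), H1-C2 is 1.74 Å long (0.16), H9-N9 is 1.05 Å long (0.78), B1-H1 is 1.26 Å long (0.76).

Where does the transition state lie? The transition state lies at 43% of the stretch of the path in which the bonds change. The computed climb to this saddle point comes out as a barrier of 5.8 kcal/mol in electronic energy above the complex of the two partners at B3LYP-D3(BJ)/def2-SVP in the gas phase. Right beside it stands a barrier of 9.1 kcal/mol in electronic energy above the complex of the two partners at ωB97M-V/def2-TZVP//B3LYP-D3(BJ)/def2-SVP in the gas phase. How far have the four forming and breaking bonds come there? The four forming and breaking bonds have made 33% of their change in bond order at the transition state, on average: by that measure (under 40% early, over 60% late) it is early; where it lies on the way, in per cent of the stretch, is another measure.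

Do the two bonds at H9 change one after the other, or at once? Along the path H9-O4 and H9-N9 change together. On H9, H9-O4 is half changed at 52% of the stretch of the path in which the bonds change, and H9-N9 is half changed at 52% of that stretch. And what of the bonds at H1? B1-H1 is half changed at 45% of that stretch, and H1-C2 is half changed at 47% of that stretch. Across the two hydrogens, at the transition state, B1-H1 is further along than H9-N9.

Look next at O4 and C2, which receive the hydrogens, and at N9 and B1, which give them up. On the computed path, 76% into the stretch of the path in which the bonds change, the electronic energy at B3LYP-D3(BJ)/def2-SVP in the gas phase stands at 11.2 kcal/mol below the complex of the two partners; H9-O4 is 0.99 Å long (bond order 0.74), H1-C2 is 1.12 Å long (0.80), H9-N9 is 1.72 Å long (0.13), B1-H1 is 1.69 Å long (0.11). The point at 76% of that stretch is not the path's end: its energy stands 11.6 kcal/mol above the minimum at the product end of the path. The calculation gives a reaction energy of -22.8 kcal/mol in electronic energy between the minima at the two ends of the path at B3LYP-D3(BJ)/def2-SVP in the gas phase.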